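Which bonds, named by their atom labels, have to be made and broken in `C[C@@H]1[O:2][CH2:9][C@@H:6]1[O:1]C>>C[C@@H]1[O:2][C@@H:6]1[CH2:9][O:1]C`? The class of this step gathers steps that start from one molecule, drawn from two public data sets and recomputed at one level, in each of which, as here, two carbon-oxygen bonds form and two carbon-oxygen bonds break. Membership goes by the changing bonds and by which of them share an atom, not by what else the molecule bears; the largest member has 9 non-hydrogen atoms.

Which labels go with which change? O1-C9 forms and C6-O2 forms. C9-O2 breaks and O1-C6 breaks.

What does the reactant hold? It is a saturated four-membered ring of three carbons and one oxygen, O2. O2 is bonded to C9 and to a ring carbon that bears a methyl group and one hydrogen. C9 is a methylene carbon with two hydrogens, bonded to O2 and to C6. C6 bears one hydrogen and a methoxy group, attached through O1, and is also bonded to the methyl-bearing carbon.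

Where do the changes fall? C6 and C9 are directly bonded, and each carries one of the two oxygens in the reactant. All four changes lie among these two carbons and these two oxygens.

What do the reacting atoms form at the saddle point? O1, C9, O2 and C6 form a ring of four atoms there.

What is new in the product? It holds a three-membered ring of O2, C6 and the methyl-bearing carbon, an epoxide. Outside that ring, C6 now bears C9, a methylene carbon that carries the methoxy oxygen O1.

One level throughout, B3LYP-D3(BJ)/def2-SVP, geometries and harmonic frequencies included; 298.15 K, an ideal gas at 1 atm; in this class one molecule passes through the saddle point; each barrier is taken from the minimum at the reactant end of the path. To reach a free energy of activation the electronic barrier is corrected for zero-point energy, for thermal enthalpy and, through minus the temperature times its change, for entropy. -3.5 kcal/mol: that is the correction of this step, whose barrier is 81.3 kcal/mol in electronic energy and 77.8 kcal/mol in free energy. The entropy term alone comes to -0.4 kcal/mol: a single molecule keeps its translation and nearly all its rotation on the way to the saddle point. In the 127 steps counted for this class the median correction is -3.5 kcal/mol, four in five from -4.9 kcal/mol to -2.6 kcal/mol; this step's correction lies inside that range. With 3.5 kcal/mol taken off, the electronic barrier met the barrier in free energy within 1.4 kcal/mol in at least four of five counted steps; the same serves for a further step of the class. On this step the rule predicts 77.8 kcal/mol, the calculation finds 77.8 kcal/mol, 0.0 kcal/mol away, inside the margin.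

How often such an estimate holds was counted on some computed cases of the class; for further cases it may hold less often.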